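`CC(C)(C)[S@:3](=[O:5])[S:7][CH2:1]c1cccc(Cl)c1`

The question is which bonds this step changes and where it stands within its class. In the reactant, a tert-butyl group sits on S3, which is double-bonded to O5 and single-bonded to S7. S7 is bonded to C1, a methylene carbon that bears H1, a second hydrogen and a benzene ring with a chlorine meta to C1. The reaction as drawn is `CC(C)(C)[S@:3](=[O:5])[S:7][CH2:1]c1cccc(Cl)c1>>CC(C)(C)[S:3][OH:5].Clc1cccc([CH:1]=[S:7])c1`.

As drawn, from left to right, this step is a syn elimination of a thiosulfinate over five centres, giving a thiocarbonyl compound and a sulfenic acid.

The left side is a single molecule, the thiosulfinate, with a defined configuration drawn at S3. The right side holds two molecules. One is the sulfenic acid, in which S3 carries the tert-butyl group and O5, and O5 carries the former H1. The other is the thiocarbonyl compound, in which C1 carries the chlorinated benzene ring and one hydrogen, with S7 as the terminal sulfur. S3 has no configuration drawn in the sulfenic acid. One bond is new on the product side, H1-O5, and two bonds are gone, H1-C1 and S7-S3. H1 passes from C1 to O5. C1-S7 rises to a double bond, and S3-O5 drops to a single bond. At the transition state, the reacting atoms form a ring of five atoms: C1, S7, S3, O5 and H1.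

The comparison is of electronic energies in the gas phase; by reaction energy is meant the difference between the separate, relaxed molecules of the two sides; the geometries come from B3LYP-D3(BJ)/def2-SVP and stay the same at both levels.

This step's reaction energy is 14.6 kcal/mol at B3LYP-D3(BJ)/def2-SVP and 20.2 kcal/mol at B3LYP-D3(BJ)/def2-TZVP; that is a shift of +5.6 kcal/mol.

Within the class, over 96 counted steps, the median shift is +7.0 kcal/mol, with eight of ten between +5.5 kcal/mol and +8.2 kcal/mol; among those counted, this step lies inside that span.

For a further step in this class, the estimate of the reaction energy at B3LYP-D3(BJ)/def2-TZVP is the value at B3LYP-D3(BJ)/def2-SVP plus 7.0 kcal/mol, allowing 1.5 kcal/mol, that span's farthest reach from its median; the margin is on the shift between the two levels alone, not on how accurate either level is.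

This step by the rule: 14.6 kcal/mol plus 7.0 kcal/mol comes to 21.6 kcal/mol; the value computed at B3LYP-D3(BJ)/def2-TZVP is 20.2 kcal/mol, a gap of 1.4 kcal/mol, inside the margin; the rule aside, 5.6 kcal/mol separates the value at B3LYP-D3(BJ)/def2-SVP from the value at B3LYP-D3(BJ)/def2-TZVP.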